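What has to be known before any height is quoted for this step? Start with the drawing. In `O[C:6](O)=[O:1]`, C6 carries two hydroxyl groups and a double bond to O1. In `N/[CH:4]=[CH:5]\O`, C4 carries the amino group, C5 carries a hydroxyl group, and the two carbons share a double bond. The product `N[CH:4]1[O:1][C:6](O)(O)[CH:5]1O` keeps all of these groups and has a four-membered ring made of C4, O1, C6 and C5. Two bonds form: C6-C5 and O1-C4. C5-C4 drops to a single bond, and so does C6-O1.

At the saddle point the reacting atoms form a ring of four atoms. That saddle point and the minima on both sides were optimised at B3LYP-D3(BJ)/def2-SVP, and every other level here is a single point on those geometries. So two things are open. How high is the saddle point at the level of its own optimisation? And what does each of the other levels give for it?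

One thing has to be plain before any height: barriers are counted from the separated molecules; unless something else is named they are given in electronic energy, in the gas phase, at B3LYP-D3(BJ)/def2-SVP. For the level of the optimisation, the calculation gives a barrier of 32.6 kcal/mol in electronic energy above the separated molecules at B3LYP-D3(BJ)/def2-SVP in the gas phase. A sceptic takes that as one figure from one level and asks for another. The next single point brings a barrier of 33.4 kcal/mol in electronic energy above the separated molecules at M06-2X/def2-TZVP//B3LYP-D3(BJ)/def2-SVP in the gas phase. What separates this figure from the opening one? In electronic energy in the gas phase, the change from B3LYP-D3(BJ)/def2-SVP to M06-2X/def2-TZVP//B3LYP-D3(BJ)/def2-SVP moves the barrier, counted from the separated molecules, by 0.8 kcal/mol, which counts as about the same. One further level remains to be checked, and its single point comes out at a barrier of 32.1 kcal/mol in electronic energy above the separated molecules at ωB97M-V/def2-TZVP//B3LYP-D3(BJ)/def2-SVP in the gas phase. What is the distance to the opening figure this time? In electronic energy in the gas phase, the change from B3LYP-D3(BJ)/def2-SVP to ωB97M-V/def2-TZVP//B3LYP-D3(BJ)/def2-SVP moves the barrier, counted from the separated molecules, by 0.5 kcal/mol, which counts as about the same.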